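`CC[C:1]([CH+]/[CH:4]=[CH:8]/CC)=[CH2:6]`

In the reactant as drawn, C1 bears an ethyl group and is double-bonded to the methylene end C6. The third neighbour of C1 is a carbon with one hydrogen that carries the formal positive charge, and this carbon is bonded to C4. C4 is double-bonded to C8, and C8 bears the second ethyl group and one hydrogen. The step as drawn runs `CC[C:1]([CH+]/[CH:4]=[CH:8]/CC)=[CH2:6]>>CC[C+:1]1C=[CH:4][C@H:8](CC)[CH2:6]1`. As drawn, from left to right, this step is a 4 pi electrocyclic ring closure of a pentadienyl cation. The new bond C6-C8 forms, C6-C1 drops to a single bond, C4-C8 drops to a single bond, and the bond between C4 and the carbon that carried the formal positive charge rises to a double bond. The product `CC[C+]1C=C[C@H](CC)C1` holds a five-membered ring, and its formal positive charge stands on the carbon that bears the first ethyl group.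

How high is the barrier of this step? From which minimum is it counted, and what number appears with other levels of theory on the same geometries? Here, barriers are counted from the reactant at its lowest located minimum; unless something else is named they are given in electronic energy, in the gas phase, at ωB97M-V/def2-TZVP//B3LYP-D3(BJ)/def2-SVP. For this step the calculation gives a barrier in electronic energy above the reactant at its lowest located minimum at ωB97M-V/def2-TZVP//B3LYP-D3(BJ)/def2-SVP in the gas phase that comes to 10.0 kcal/mol. The end of the path on the reactant side has a minimum of its own, and this minimum is a second starting point for the count. The same saddle point then carries a barrier in electronic energy above the minimum at the reactant end of the path at ωB97M-V/def2-TZVP//B3LYP-D3(BJ)/def2-SVP in the gas phase that comes to 3.4 kcal/mol.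

The next question concerns the level of theory, with the structures kept as they are. With the saddle point and the minima on both sides kept as optimised at B3LYP-D3(BJ)/def2-SVP, the barrier in electronic energy above the reactant at its lowest located minimum in the gas phase comes to 12.0 kcal/mol at B3LYP-D3(BJ)/def2-SVP, 13.5 kcal/mol at B3LYP/6-31G(d), 11.4 kcal/mol at B3LYP-D3(BJ)/6-31G(d), 11.2 kcal/mol at ωB97X-D/def2-TZVP and 10.0 kcal/mol at ωB97M-V/def2-TZVP. Each alternative can be held against the level of the geometry itself. In one comparison, set against B3LYP-D3(BJ)/def2-SVP, B3LYP/6-31G(d)//B3LYP-D3(BJ)/def2-SVP raises the barrier, counted from the reactant at its lowest located minimum, by 1.5 kcal/mol, both in electronic energy in the gas phase. In a second comparison, set against B3LYP-D3(BJ)/def2-SVP, B3LYP-D3(BJ)/6-31G(d)//B3LYP-D3(BJ)/def2-SVP moves the barrier, counted from the reactant at its lowest located minimum, by 0.6 kcal/mol, which counts as about the same, both in electronic energy in the gas phase. In a third comparison, set against B3LYP-D3(BJ)/def2-SVP, ωB97X-D/def2-TZVP//B3LYP-D3(BJ)/def2-SVP moves the barrier, counted from the reactant at its lowest located minimum, by 0.8 kcal/mol, which counts as about the same, both in electronic energy in the gas phase.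

There remains the question of where the step leads. The step has a -26.2 kcal/mol reaction energy in electronic energy between the minima at the two ends of the path at ωB97M-V/def2-TZVP//B3LYP-D3(BJ)/def2-SVP in the gas phase. It also has a -21.8 kcal/mol reaction energy in electronic energy between the minima at the two ends of the path at B3LYP-D3(BJ)/def2-SVP in the gas phase.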